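What exactly is "the barrier" of a step, when one saddle point can be quoted as several different numbers?

Start with the bonds to be made and broken, on the step as drawn, `C/[N:9]=[C:7](\c1cccnc1)[O:6][c:4]1ccccc1>>C[N:9]([C:7](c1cccnc1)=[O:6])[c:4]1ccccc1`: C4-N9 forms and C4-O6 breaks. C4 is a carbon of the phenyl ring, and that ring moves from O6 to N9, the two atoms on C7. O6-C7 rises to a double bond and C7-N9 drops to a single bond. C7 keeps the pyridine ring and N9 keeps its methyl group. As drawn, from left to right, this step is a Chapman rearrangement.

How high does the saddle point stand above the reactant? Which number does it carry once the bare electronic energy gives way to other kinds of energy? And what becomes of that number on the same geometries at other levels of theory?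

We need a convention before any energy: the level is ωB97M-V/def2-TZVP//B3LYP-D3(BJ)/def2-SVP in the gas phase and the energies are given in electronic energy, unless something else is named; a barrier is counted from the reactant at its lowest located minimum. On that footing, the step carries a barrier in electronic energy above the reactant at its lowest located minimum at ωB97M-V/def2-TZVP//B3LYP-D3(BJ)/def2-SVP in the gas phase that comes to 40.8 kcal/mol. That is one correct answer to your question, and the same saddle point has others.

The next kind of energy brings a barrier in electronic energy with zero-point energy above the reactant at its lowest located minimum at ωB97M-V/def2-TZVP//B3LYP-D3(BJ)/def2-SVP in the gas phase that comes to 39.3 kcal/mol. Seen as a shift, going from electronic energy to electronic energy with zero-point energy at B3LYP-D3(BJ)/def2-SVP in the gas phase lowers the barrier, counted from the reactant at its lowest located minimum, by 1.6 kcal/mol. Enthalpy comes next, with a barrier in enthalpy above the reactant at its lowest located minimum at ωB97M-V/def2-TZVP//B3LYP-D3(BJ)/def2-SVP in the gas phase that comes to 39.1 kcal/mol. As a shift, going from electronic energy to enthalpy at B3LYP-D3(BJ)/def2-SVP in the gas phase lowers the barrier, counted from the reactant at its lowest located minimum, by 1.7 kcal/mol.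

Free energy then gives a barrier in free energy (harmonic, 1 atm) above the reactant at its lowest located minimum at ωB97M-V/def2-TZVP//B3LYP-D3(BJ)/def2-SVP in the gas phase that comes to 40.0 kcal/mol. Put as a shift, going from electronic energy to free energy (harmonic, 1 atm) at B3LYP-D3(BJ)/def2-SVP in the gas phase moves the barrier, counted from the reactant at its lowest located minimum, by 0.8 kcal/mol, which counts as about the same. Now the low modes get a treatment of their own, and the step shows a barrier in free energy (low modes after Grimme, 1 atm) above the reactant at its lowest located minimum at ωB97M-V/def2-TZVP//B3LYP-D3(BJ)/def2-SVP in the gas phase that comes to 39.5 kcal/mol. In shift terms, going from electronic energy to free energy (low modes after Grimme, 1 atm) at B3LYP-D3(BJ)/def2-SVP in the gas phase lowers the barrier, counted from the reactant at its lowest located minimum, by 1.3 kcal/mol.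

The standard state says at which pressure or concentration every species is taken to stand when its free energy is counted, and for dissolved species it is a fixed concentration. With that reference in place, the harmonic treatment gives a barrier in free energy (harmonic, 1 M) above the reactant at its lowest located minimum at ωB97M-V/def2-TZVP//B3LYP-D3(BJ)/def2-SVP in the gas phase that comes to 40.0 kcal/mol. The treatment of low modes gives a barrier in free energy (low modes after Grimme, 1 M) above the reactant at its lowest located minimum at ωB97M-V/def2-TZVP//B3LYP-D3(BJ)/def2-SVP in the gas phase that comes to 39.5 kcal/mol.

That leaves the level. What happens with the geometries left alone? Keeping the structures of the saddle point and of the minima on both sides as B3LYP-D3(BJ)/def2-SVP gave them, the barrier in electronic energy above the reactant at its lowest located minimum in the gas phase is 40.0 kcal/mol at B3LYP-D3(BJ)/def2-SVP, 40.4 kcal/mol at B3LYP-D3(BJ)/6-31G(d), 43.1 kcal/mol at M06-2X/6-311+G(d,p), 40.5 kcal/mol at ωB97X-D/6-311+G(d,p) and 40.8 kcal/mol at ωB97M-V/def2-TZVP. Against the geometry's own level, three shifts can be named. Taken one by one, in electronic energy in the gas phase, the change from B3LYP-D3(BJ)/def2-SVP to B3LYP-D3(BJ)/6-31G(d)//B3LYP-D3(BJ)/def2-SVP moves the barrier, counted from the reactant at its lowest located minimum, by 0.4 kcal/mol, which counts as about the same. Next, in electronic energy in the gas phase, the change from B3LYP-D3(BJ)/def2-SVP to M06-2X/6-311+G(d,p)//B3LYP-D3(BJ)/def2-SVP raises the barrier, counted from the reactant at its lowest located minimum, by 3.2 kcal/mol. Then, in electronic energy in the gas phase, the change from B3LYP-D3(BJ)/def2-SVP to ωB97X-D/6-311+G(d,p)//B3LYP-D3(BJ)/def2-SVP moves the barrier, counted from the reactant at its lowest located minimum, by 0.6 kcal/mol, which counts as about the same.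

Now to where the step leads. The path has a reaction energy of -16.7 kcal/mol in electronic energy between the minima at the two ends of the path at ωB97M-V/def2-TZVP//B3LYP-D3(BJ)/def2-SVP in the gas phase. The same path shows a reaction energy of -17.7 kcal/mol in electronic energy between the minima at the two ends of the path at B3LYP-D3(BJ)/def2-SVP in the gas phase.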